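The five-membered ring of `O=[N+]([O-])c1ccc(-[c:7]2[o:9][c:2](=O)[n:5](C3CC3)[n:4]2)cc1` contains C7, O9, C2, N5 and N4. C7 carries a phenyl ring with a nitro group at its para position, C2 carries an exocyclic carbonyl oxygen, and N5 carries a cyclopropyl group. O9 links C7 to C2, and N5 links C2 to N4. The step is drawn as `O=[N+]([O-])c1ccc(-[c:7]2[o:9][c:2](=O)[n:5](C3CC3)[n:4]2)cc1>>O=[C:2]=[O:9].O=[N+]([O-])c1ccc([C:7]#[N+:4][N-:5]C2CC2)cc1`. As drawn, from left to right, this step is a loss of carbon dioxide from a 1,3,4-oxadiazol-2(3H)-one to a nitrile imine. Two ring bonds break, C7-O9 and N5-C2, and the ring opens into two molecules. C2 leaves with O9 and the carbonyl oxygen as carbon dioxide, in which C2-O9 is drawn as a double bond. The other molecule keeps the nitrophenyl group on C7 and the cyclopropyl group on N5; it is drawn with a triple bond between C7 and N4, a positive charge on N4 and a negative charge on N5. How high does the saddle point of this step lie, and how far do the barrier and the reaction energy differ from one level of theory to another?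

The saddle point and the minima on both sides were optimised at B3LYP-D3(BJ)/def2-SVP in the gas phase; each other level is a single point on those structures. Unless something else is named, barriers are counted from the reactant at its lowest located minimum and given in electronic energy, in the gas phase, at B3LYP-D3(BJ)/def2-SVP. The geometry's own level gives a barrier of 55.9 kcal/mol above the reactant at its lowest located minimum, in electronic energy at B3LYP-D3(BJ)/def2-SVP in the gas phase. The balance of the whole step comes to a 47.2 kcal/mol reaction energy between the separate, relaxed molecules of the two sides, in electronic energy at B3LYP-D3(BJ)/def2-SVP in the gas phase.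

The level nearest in name comes first. Its single point yields a barrier of 56.6 kcal/mol above the reactant at its lowest located minimum, in electronic energy at B3LYP/6-31G(d)//B3LYP-D3(BJ)/def2-SVP in the gas phase. Beside that barrier stands a 42.6 kcal/mol reaction energy between the separate, relaxed molecules of the two sides, in electronic energy at B3LYP/6-31G(d)//B3LYP-D3(BJ)/def2-SVP in the gas phase. From B3LYP-D3(BJ)/def2-SVP to B3LYP/6-31G(d)//B3LYP-D3(BJ)/def2-SVP the barrier, counted from the reactant at its lowest located minimum, moves by 0.7 kcal/mol: the two values count as about the same; both barriers are in electronic energy in the gas phase.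

The next level keeps that basis set and takes another functional. The calculation now arrives at a barrier of 65.2 kcal/mol above the reactant at its lowest located minimum, in electronic energy at M06-2X/6-31G(d)//B3LYP-D3(BJ)/def2-SVP in the gas phase. For the balance of the step, this single point has a 56.2 kcal/mol reaction energy between the separate, relaxed molecules of the two sides, in electronic energy at M06-2X/6-31G(d)//B3LYP-D3(BJ)/def2-SVP in the gas phase. From B3LYP-D3(BJ)/def2-SVP to M06-2X/6-31G(d)//B3LYP-D3(BJ)/def2-SVP the barrier, counted from the reactant at its lowest located minimum, rises by 9.3 kcal/mol; both barriers are in electronic energy in the gas phase.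

Two levels remain that share one functional and differ in basis set. The one with the basis set of the geometry's own level returns a barrier of 64.0 kcal/mol above the reactant at its lowest located minimum, in electronic energy at ωB97X-D/def2-SVP//B3LYP-D3(BJ)/def2-SVP in the gas phase. Its balance of the step is a 54.8 kcal/mol reaction energy between the separate, relaxed molecules of the two sides, in electronic energy at ωB97X-D/def2-SVP//B3LYP-D3(BJ)/def2-SVP in the gas phase. From B3LYP-D3(BJ)/def2-SVP to ωB97X-D/def2-SVP//B3LYP-D3(BJ)/def2-SVP the barrier, counted from the reactant at its lowest located minimum, rises by 8.1 kcal/mol; both barriers are in electronic energy in the gas phase.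

What does the other basis set give for this functional? The last single point comes out at a barrier of 60.7 kcal/mol above the reactant at its lowest located minimum, in electronic energy at ωB97X-D/6-311+G(d,p)//B3LYP-D3(BJ)/def2-SVP in the gas phase. Its balance of the step is a 48.1 kcal/mol reaction energy between the separate, relaxed molecules of the two sides, in electronic energy at ωB97X-D/6-311+G(d,p)//B3LYP-D3(BJ)/def2-SVP in the gas phase. From B3LYP-D3(BJ)/def2-SVP to ωB97X-D/6-311+G(d,p)//B3LYP-D3(BJ)/def2-SVP the barrier, counted from the reactant at its lowest located minimum, rises by 4.8 kcal/mol; both barriers are in electronic energy in the gas phase.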